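`COC(=O)C[C:1]#[N+:2][S-:8].CS[CH:6]=[CH2:5]>>COC(=O)C[C:1]1=[N:2][S:8][CH2:5][C@@H:6]1SC`

`COC(=O)C[C:1]#[N+:2][S-:8].c1coc([CH:6]=[CH2:5])c1>>COC(=O)C[C:1]1=[N:2][S:8][CH2:5][C@H:6]1c1ccco1`

One class holds both reactions shown: taken from left to right as drawn, either one is a 1,3-dipolar cycloaddition of a nitrile sulfide to an alkene.

Both the methylthio member and the 2-furyl member start from one and the same nitrile sulfide, `COC(=O)C[C:1]#[N+:2][S-:8]`. In this molecule C1 is triply bonded to N2, N2 is singly bonded to S8, N2 bears the formal positive charge and S8 the formal negative charge; a methylene group links C1 to the methyl ester. Beside it on the left-hand side stands an alkene with a terminal carbon C5 doubly bonded to C6: `[CH2:5]=[CH:6]SC` in the methylthio member and `[CH2:5]=[CH:6]c1ccco1` in the 2-furyl member. The right-hand side of each reaction is a single neutral molecule with a five-membered ring: `COC(=O)C[C:1]1=[N:2][S:8][CH2:5][C@@H:6]1SC` in the methylthio member and `COC(=O)C[C:1]1=[N:2][S:8][CH2:5][C@H:6]1c1ccco1` in the 2-furyl member. Going round the ring, the atoms are C1, N2, S8, C5 and C6. Two bonds form, C1-C6 and S8-C5. C6-C5 drops to a single bond, and C1-N2, triple on the left-hand side, stands double on the right-hand side. The one group that is changed is bonded to C6: a methylthio group, attached through its sulfur, in the methylthio member, and a 2-furyl group, attached through a ring carbon, in the 2-furyl member. On each side this group sits directly on an atom whose bonds change: on the alkene carbon C6 on the left-hand side, and on the ring carbon C6, at one end of the new C1-C6 bond, on the right-hand side.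

A reaction energy is, for both members, the difference between the separate, relaxed molecules of the two sides, left-hand side subtracted from right-hand side; structures are not part of the comparison: reactants and products are the gas-phase ones in both media; only the medium changes; the reaction energies stay electronic and at B3LYP-D3(BJ)/def2-SVP; reaction energies are ranked with their signs, the more negative being the lower, and not ranked at 1.0 kcal/mol or less apart.

In the gas phase the reaction energy of the methylthio member is -48.6 kcal/mol and that of the 2-furyl member -43.4 kcal/mol, so that the methylthio member lies 5.2 kcal/mol lower.

Taken in a conductor-like polarizable continuum model of toluene, the reaction energy is -46.2 kcal/mol in the methylthio member's case and -41.6 kcal/mol in the 2-furyl member's; the difference comes to 4.6 kcal/mol, and the lower value belongs to the methylthio member.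

The difference, the 2-furyl member's reaction energy less the methylthio member's, is itself a reaction energy: that of a formal exchange, the 2-furyl member's reaction run forwards and the methylthio member's run backwards.

On going from the gas phase to the conductor-like model of toluene the reaction energy of the methylthio member shifts by +2.4 kcal/mol, the one of the 2-furyl member by +1.8 kcal/mol; that takes the difference from +5.2 kcal/mol to +4.6 kcal/mol: a change of 0.6 kcal/mol.

In this class, where 1,131 pairs of 621 reactions are counted, 0.4 kcal/mol is the median size of a difference's change, 1.4 kcal/mol that of a reaction energy's shift; in eight pairs out of ten the change is 0.8 kcal/mol or less; for the 879 pairs that can be ranked in the gas phase, the ranking in the conductor-like model of toluene is the same in 854, reversed in 1 and too close to call in 24; this pair is part of that count.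

For a pair of the class that was not counted, the difference in the gas phase serves as the estimate in the conductor-like model of toluene, to within 0.8 kcal/mol eight times out of ten; of the 879 ranked pairs the ranking survives in 854; for a single reaction energy the median shift is 1.4 kcal/mol, two times the difference's 0.4 kcal/mol or more; the counts compare one setting with the other and give no verdict on the continuum model.

This pair's own difference changes by 0.6 kcal/mol between the two settings, within the rule's 0.8 kcal/mol; the methylthio member stays the lower member, in the gas phase and in the conductor-like model of toluene.

How often such an estimate holds was counted on some computed cases of the class; for further cases it may hold less often.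

With the geometries unchanged, a better level, ωB97M-V/def2-TZVP, gives gas-phase reaction energies of -54.7 kcal/mol for the methylthio member and -52.0 kcal/mol for the 2-furyl member.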